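On both sides of the step, `Cn1c2cc[c:2]([Br:1])cc2c(-c2ccccc2)[n+]1[O-].[Cu:3]<-1(<-[n]2c(-c3cccc[n]31)cccc2)[N:4]1CCCC1=O>>[Cu:3]<-1(<-[n]2ccccc2-c2cccc[n]21)([N:4]1C(CCC1)=O)([c:2]1cc2c(cc1)n([n+]([O-])c2-c1ccccc1)C)[Br:1]`, the fused ring system of the aryl halide keeps its phenyl group, its methyl group on nitrogen and its oxygen on the neighbouring nitrogen, and the pyridine rings of bipyridine and the lactam ring also stay whole. This answer reads the drawing first, then puts the questions the drawing leaves open, and then gives the shape at the three points and the energies.

What happens here is the cleavage of an aryl-halogen bond at a neutral copper complex, an oxidative addition. As the drawing has it, Cu3-C2 and Cu3-Br1 form while C2-Br1 breaks. Coordinates and energies were produced by OrbMol v2, which is a neural network potential. C2 is a carbon of the benzene ring in the fused system, and Br1 is the halogen on that carbon. At the start Cu3 holds bipyridine and a deprotonated pyrrolidinone. Bipyridine lends through the nitrogen of each pyridine ring, while N4 belongs to the lactam ring and is bonded to its carbonyl carbon. The change centres on Cu3, C2 and Br1, and the oxygen on the ring nitrogen takes no part in the drawn change.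

The drawing leaves several matters open. What do the marks between bipyridine and Cu3 stand for? An arrow in the drawing is a bond whose two electrons come from the ligand. Do the drawn molecules begin as separate partners or as a single unit? The two drawn molecules form a single complex at the start. How does the aryl halide sit against the metal in that unit? At the start the aryl halide lies beside the complex and is not bound to Cu3, so the barrier holds its whole approach. Which spin state does the copper complex carry? The complex was taken as a singlet throughout.

The shape comes next. How far does C2-Br1 stretch along the way? C2-Br1 moves from 1.90 Å before the step to 2.28 Å at the saddle and to 3.16 Å after the step. What happens around the metal as that stretch proceeds? At the saddle point Cu3-C2 is 2.02 Å, after the step 1.90 Å, and Cu3-Br1 is 2.36 Å both at the saddle point and after the step. The angle C2-Cu3-Br1 runs from 62° at the saddle to 95° after the step. At the transition state Cu3-N4 is 1.97 Å, after the step 1.89 Å.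

OrbMol v2 aims to copy ωB97M-V/def2-TZVPD; a small network taught at that level on similar steps corrected the electronic energies. What does the step cost from start to end? Barriers are counted from the starting minimum, in gas-phase electronic energy, unless said otherwise. The climb to the saddle point takes a 34.6 kcal/mol barrier in electronic energy, and the same climb carries an activation barrier of 34.5 kcal/mol in free energy (298 K, one atmosphere, low modes treated after Grimme). Only one starting arrangement and conformer of the partners was followed. The end lies 25.9 kcal/mol above the start in electronic energy, and the free energy of the step at 298 K comes to 24.8 kcal/mol. The thermal terms stem from the uncorrected potential. The copper product of the step faces a return barrier of 8.7 kcal/mol in electronic energy. The remaining steps of the cycle were not calculated.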